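Which bonds change in `c1ccc(cc1-c1c([nH]cc(NC(c2c(OC[CH:9]=[CH2:3])[c:1]c(cc2)F)=O)c1)=O)C>>N(c1c[nH]c(=O)c(c1)-c1cc(C)ccc1)C(c1ccc([c:1]2c1OC[CH:9][CH2:3]2)F)=O`? C3-C1 forms, and C3-C9 turns into a single bond. As drawn, no bond breaks.

What happens here is an attack of an aryl radical on an allyl group that makes a six-membered ring.

What sits on and next to the reacting atoms? C1 is the radical centre of the reactant, a ring carbon with one neighbour bearing fluorine and the other bearing the oxygen of the allyl group. From that oxygen a methylene group links to C9, and C9 is doubly bonded to C3, the terminal methylene carbon. The amide group stands on the ring carbon next to the one bearing oxygen. In the product, C3 is joined to C1 and the unpaired electron is drawn on C9.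

How far apart are C3 and C1 at the saddle? The calculation finds C3-C1 measuring 2.34 Å in the transition structure, beside C3-C1 at 1.51 Å at the end of the path.

What happens to the carbon-carbon double bond across these structures? The three optimised geometries show C3-C9 measuring 1.32 Å at the start of the path, C3-C9 measuring 1.34 Å in the transition structure and C3-C9 measuring 1.48 Å at the path's end.

How high is the climb to this transition state? For the energies, barriers start from the minimum on the reactant side, as gas-phase electronic energy. The origin of both energies and geometries is OrbMol v2, a neural network potential. The ring closure has a barrier of 5.5 kcal/mol. A single starting conformer stands behind the barrier.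

Where does the step come out? The computation shows a reaction energy of -42.2 kcal/mol, from the first minimum to the last. The potential approximates ωB97M-V with def2-TZVPD.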